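The diene `C/[CH:2]=[CH:7]/[CH:6]=[CH2:4]` has two unlike ends: C2 carries the methyl group and is joined to the inner carbon C7, and C4 is a methylene end joined to the inner carbon C6. The aldehyde `Clc1ccc(C[CH:8]=[O:9])cc1` brings the carbonyl pair C8 and O9. C8 carries one hydrogen and a methylene link to a benzene ring, and the chlorine stands para to that link. Each end of the diene has to bond to one atom of the carbonyl pair, and a ring of six atoms closes. That can happen in two orientations. In the meta orientation, drawn as `C/[CH:2]=[CH:7]/[CH:6]=[CH2:4].Clc1ccc(C[CH:8]=[O:9])cc1>>C[C@@H:2]1[CH:7]=[CH:6][CH2:4][C@@H:8](Cc2ccc(Cl)cc2)[O:9]1`, C4-C8 and C2-O9 form, and the oxygen of the ring ends up flanked by the two carbons that carry the substituents. In the ortho orientation, drawn as `C/[CH:2]=[CH:7]/[CH:6]=[CH2:4].Clc1ccc(C[CH:8]=[O:9])cc1>>C[C@@H:2]1[CH:7]=[CH:6][CH2:4][O:9][C@@H:8]1Cc1ccc(Cl)cc1`, C2-C8 and C4-O9 form, and the two substituted carbons end up joined to each other. On each path two bonds form, C8-O9 drops to a single bond, and C6-C7 rises to a double bond while C4-C6 and C2-C7 drop to single bonds. The bonds alone leave two rival pairs, and each pair splits again by name, exo or endo. The meta orientation leads to the exo product `C[C@@H]1C=CC[C@@H](Cc2ccc(Cl)cc2)O1` or the endo product `C[C@H]1C=CC[C@@H](Cc2ccc(Cl)cc2)O1`, and the ortho orientation to the exo product `C[C@@H]1C=CCO[C@H]1Cc1ccc(Cl)cc1` or the endo product `C[C@@H]1C=CCO[C@@H]1Cc1ccc(Cl)cc1`. At each transition state the reacting atoms form a ring of six atoms. How far has each new bond come there? What barrier belongs to each of the four paths? And which quantity goes with the barrier?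

For the progress of the new bonds, the bond orders are of Wiberg's kind, in the IAO basis and the charges are IAO charges, at B3LYP-D3(BJ)/def2-SVP. The meta orientation comes up now. C4-C8 has covered 49% of the way to its product bond order at the transition state of the exo meta path, and C2-O9 has covered 33% of the way to its product bond order. Its endo partner has the same pair of bonds: C4-C8 has covered 52% of the way to its product bond order at the transition state of the endo meta path, and C2-O9 has covered 31% of the way to its product bond order. In the ortho orientation the carbonyl atoms have changed partners: C2-C8 has covered 49% of the way to its product bond order at the transition state of the endo ortho path, and C4-O9 has covered 38% of the way to its product bond order. The exo partner gives a further pair of values: C2-C8 has covered 46% of the way to its product bond order at the transition state of the exo ortho path, and C4-O9 has covered 39% of the way to its product bond order.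

The question of height comes next, and unless the sentence names something else, read every energy as electronic energy at ωB97M-V/def2-TZVP on geometries from B3LYP-D3(BJ)/def2-SVP in the gas phase and every barrier as measured from the separated molecules. The four paths stand in rising order of the barrier in electronic energy above the separated molecules at ωB97M-V/def2-TZVP//B3LYP-D3(BJ)/def2-SVP in the gas phase: the endo meta path, 20.0 kcal/mol, and the exo meta path, 20.8 kcal/mol, about the same; the endo ortho path, 24.0 kcal/mol; the exo ortho path, 25.7 kcal/mol. Within the meta pair, the barrier in electronic energy above the separated molecules at ωB97M-V/def2-TZVP//B3LYP-D3(BJ)/def2-SVP in the gas phase of the exo meta path and that of the endo meta path lie 0.8 kcal/mol apart, which counts as about the same. The endo meta path and the exo meta path lie too close to name a winner. Between the two endo paths, the barrier in electronic energy above the separated molecules at ωB97M-V/def2-TZVP//B3LYP-D3(BJ)/def2-SVP in the gas phase of the endo meta path lies 4.0 kcal/mol below that of the endo ortho path. The barrier in electronic energy above the separated molecules at ωB97M-V/def2-TZVP//B3LYP-D3(BJ)/def2-SVP in the gas phase of the exo ortho path lies 5.7 kcal/mol above that of the endo meta path. The series spans a range of 5.7 kcal/mol between the lowest and the highest value of the barrier in electronic energy above the separated molecules at ωB97M-V/def2-TZVP//B3LYP-D3(BJ)/def2-SVP in the gas phase in the series.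

The optimisation that supplied the geometries carries barriers of its own. It gives a barrier of 13.9 kcal/mol in electronic energy above the separated molecules at B3LYP-D3(BJ)/def2-SVP in the gas phase on the endo meta path. Beside it stands a barrier of 15.3 kcal/mol in electronic energy above the separated molecules at B3LYP-D3(BJ)/def2-SVP in the gas phase on the exo meta path. The ortho orientation comes to a barrier of 17.7 kcal/mol in electronic energy above the separated molecules at B3LYP-D3(BJ)/def2-SVP in the gas phase on the endo ortho path. Its exo partner has a barrier of 19.6 kcal/mol in electronic energy above the separated molecules at B3LYP-D3(BJ)/def2-SVP in the gas phase on the exo ortho path.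

Turning to a single path, C4-C8 is further along than C2-O9 at the transition state of the endo meta path. The transition state is central in all four paths.

The charges at the transition states are the next thing to read. The diene carbon that bonds to C8 bears -0.29 e on C4 at the transition state of the endo meta path, set against -0.13 e on C2 at the transition state of the endo ortho path. The diene carbon that bonds to O9 bears 0.03 e on C2 at the transition state of the endo meta path, set against -0.12 e on C4 at the transition state of the endo ortho path. O9 itself carries -0.49 e on O9 at the transition state of the endo meta path and -0.47 e on O9 at the transition state of the exo meta path. The ortho orientation shows -0.45 e on O9 at the transition state of the endo ortho path and -0.44 e on O9 at the transition state of the exo ortho path. Does the charge on O9 go along with the barrier?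

Among the four paths, in every pair that differs in both, the lower barrier in electronic energy above the separated molecules at ωB97M-V/def2-TZVP//B3LYP-D3(BJ)/def2-SVP in the gas phase goes with the more negative charge on O9 at the transition state; in two further pairs the barrier differs though that charge does not.

The reaction energies come next. The four products line up in rising order of the reaction energy in electronic energy between the separate, relaxed molecules of the two sides at ωB97M-V/def2-TZVP//B3LYP-D3(BJ)/def2-SVP in the gas phase: the endo meta path, -30.1 kcal/mol, and the exo meta path, -29.4 kcal/mol, about the same; the exo ortho path, -27.4 kcal/mol, and the endo ortho path, -27.1 kcal/mol, about the same. Does the reaction energy go along with the barrier here?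

Among the four paths, in every pair that differs in both, the lower barrier in electronic energy above the separated molecules at ωB97M-V/def2-TZVP//B3LYP-D3(BJ)/def2-SVP in the gas phase goes with the lower reaction energy between the separate, relaxed molecules of the two sides; in one further pair the barrier differs though the reaction energy does not.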